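Here is today's problem. Two allenes combine: `C[CH:7]=[C:4]=[CH2:1].C[C:3](C)=[C:2]=[CH2:6]>>C[CH+:7][C:4]([C:2](=[CH2:6])[C-:3](C)C)=[CH2:1]`. How high is the barrier, and what kind of transition state is it, early, central or late? Give your answer in the following convention. The RGD1 data set reports no path followed from this saddle point at a DFT level; it assigned the saddle point to this reaction with a trained classifier. The saddle point and the energies are the set's: electronic energies at B3LYP-D3/TZVP in the gas phase, each side as the set optimised it, each molecule on its own. Ours, at B3LYP-D3(BJ)/def2-SVP on the set's geometries, are the bond orders (Wiberg, IAO basis) and the IAO charges.

Now read the structures with me. Each reactant is an allene, with one carbon holding two double bonds. In `C[CH:7]=[C:4]=[CH2:1]` that carbon is C4, flanked by the methylene C1 and by C7, which bears one methyl group. In `C[C:3](C)=[C:2]=[CH2:6]` it is C2, flanked by the methylene C6 and by C3, which bears two methyl groups. Which atoms bond? Look at the product, `C[CH+:7][C:4]([C:2](=[CH2:6])[C-:3](C)C)=[CH2:1]`. One new bond appears there, C2-C4, and it forms between the two middle carbons. What pays for it? In the drawing C7-C4 drops to a single bond, and C3-C2 drops to a single bond as well. C7 is drawn with a positive formal charge and C3 with a negative one. The methylene ends C1 and C6 are drawn double bonded on both sides.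

So you have three questions. How far has the new bond come at the saddle point? How are the four flanking bonds placed there? How high is the climb?

Take the new bond. The optimised saddle point has a C2-C4 distance of 1.92 Å at the transition state and a bond order of 0.45 for C2-C4. As a share of the change: C2-C4 stands at 46% of its change in bond order. On its position, the transition state is central.

And the flanking bonds? On the substituted sides you find a bond order of 1.63 for C7-C4 at the transition state and a bond order of 1.59 for C3-C2. The methylene sides show a bond order of 1.80 for C1-C4 and a bond order of 1.80 for C6-C2.

Now the energies. The calculation gives a barrier of 26.1 kcal/mol above the separate reactants. Where does the product stand? The step has a 7.9 kcal/mol reaction energy. And the way back? For that you have a reverse barrier above the product that comes to 18.2 kcal/mol.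

The answer: a barrier of 26.1 kcal/mol above the separate reactants at B3LYP-D3/TZVP; a central transition state.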